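Student: What barrier does this step have in each of two calculations, and what do I allow for on a next step of its class?

Tutor: Let us start from the drawing and from what sits on the reacting atoms: `C/[N+:2]([CH2-:7])=[CH:3]\C#N.CO/[CH:8]=[CH:1]/C>>CO[C@H:8]1[CH2:7][N:2](C)[C@H:3](C#N)[C@@H:1]1C`. The step drawn here, read from left to right, is a 1,3-dipolar cycloaddition of an azomethine ylide to an alkene.

The ylide, `[CH2-:7]/[N+:2](C)=[CH:3]/C#N`, offers a chain of three reacting atoms: C7, N2 and C3. N2, in the middle, carries the formal positive charge and a methyl group. C7, at one end, is a methylene carbon with the formal negative charge, and it bears two hydrogens and no other group. C3, at the other end, bears one hydrogen and a cyano group, and it is drawn doubly bonded to N2.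

The alkene, `C/[CH:1]=[CH:8]/OC`, offers two carbons, C8 and C1, joined by a double bond with the methoxy and methyl groups trans across it. C8 bears the methoxy group and one hydrogen; C1 bears the methyl group and one hydrogen.

Now the changes. The bond C3-C1 forms, joining the cyano-bearing end of the ylide to the methyl-bearing carbon of the alkene. The bond C7-C8 forms, joining the methylene end of the ylide to the methoxy-bearing carbon. C1-C8 drops to a single bond, and so does N2-C3. The transition state of this step in the calculation is the endo one. Endo and exo go by the alkene's methyl group here, and not by its ether group.

The product, `CO[C@H:8]1[CH2:7][N:2](C)[C@H:3](C#N)[C@@H:1]1C`, holds one new ring of five atoms, four carbons and one nitrogen. N2 is now a neutral ring nitrogen bonded to C7, C3 and its methyl group, and C7 is a ring methylene.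

Counted from the separated molecules: electronic energies, gas phase, geometries from B3LYP-D3(BJ)/def2-SVP throughout. This step's barrier is 3.5 kcal/mol at B3LYP-D3(BJ)/def2-SVP and 6.6 kcal/mol at B3LYP-D3(BJ)/def2-TZVP: it moves by +3.1 kcal/mol. Its class, 61 steps computed alike, has a median of +3.4 kcal/mol for that change, with eight of ten from +2.9 kcal/mol to +4.0 kcal/mol: this step lies inside that span. Add the class's median to a barrier at B3LYP-D3(BJ)/def2-SVP: in eight of ten or more of these steps the sum lay within 0.6 kcal/mol of the barrier at B3LYP-D3(BJ)/def2-TZVP; on a next step of the class allow for as much. This step's own sum, 6.9 kcal/mol, misses its barrier at B3LYP-D3(BJ)/def2-TZVP by 0.3 kcal/mol: within the allowance.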